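`COC(C1=CCC[N:3](C1)CCC(=O)N1CCCC21CCCCC2)=O.[CH3:1][Br:4]`

The bonds at issue are N3-C1 and C1-Br4, and nothing can be judged until the structures stand in view: `COC(C1=CCC[N:3](C1)CCC(=O)N1CCCC21CCCCC2)=O.[CH3:1][Br:4]>>COC(=O)C1=CCC[N@+:3](CCC(=O)N2CCCC23CCCCC3)([CH3:1])C1.[Br-:4]`. N3-C1 forms and C1-Br4 breaks. The step is a substitution of halide by a tertiary amine. On the left N3 carries three carbon substituents and is neutral; on the right it carries four and bears a formal positive charge, and Br4 stands alone as bromide with a negative charge.

What, then, has to be known? How high does the saddle point between these two sides stand? In which kind of energy is that height meant? And counted from what? A height with these answers missing is a number with nothing attached to it.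

Before any height, the convention: numbers mean gas-phase electronic energy, measured from the separated molecules, unless noted. OrbMol v2 (a neural network potential) produced both energies and geometries.

How high is it? The step has a barrier that comes to 22.0 kcal/mol above the separate molecules, in electronic energy. The barrier rests on a single starting conformer.

Is that the height to quote? A bare electronic energy leaves out the vibrations of the molecules and the standard state. What has to be known once they enter? The free energy in question treats low modes after Grimme: each vibration's entropy lies between that of a harmonic oscillator and that of a free rotor, and the softer the vibration, the closer to the rotor, while zero-point energy and enthalpy stay harmonic. For that kind of energy the step has a barrier that comes to 35.5 kcal/mol above the separated molecules, in free energy (low modes after Grimme, 1 atm and 298 K). Free energy in place of electronic energy raises the barrier measured from the separate molecules by 13.5 kcal/mol.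

One question remains open: the zero. Two molecules stand on the left of the drawn reaction, the substrate and the bromomethane, and a sceptic has to ask how they are taken when the count begins. The other zero gives the step a barrier that comes to 25.7 kcal/mol above the complex of the two partners, in electronic energy. Counting from the partners' complex instead of the separated molecules adds 3.7 kcal/mol to the electronic barrier. Turning back to the other kind of energy, the step has a barrier that comes to 28.7 kcal/mol above the complex of the two partners, in free energy. The potential aims to copy ωB97M-V with def2-TZVPD.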